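`O=[C:3]1[CH2:8][CH2:6][C@@H:4]1F>>O=[C:3]=[CH2:8].F[CH:4]=[CH2:6]`

`CCC[C@@H:4]1[CH2:6][CH2:8][C:3]1=O>>CCC[CH:4]=[CH2:6].O=[C:3]=[CH2:8]`

The two reactions shown share their class: either one, taken from left to right as drawn, is a [2+2] cycloreversion of a cyclobutanone to a ketene and an alkene.

The fluoro member and the propyl member have the same kind of ring on the left-hand side, a cyclobutanone, and the same ketene on the right-hand side, next to an alkene. The ring runs C3, C8, C6, C4 and back to C3. Two ring bonds are gone on the right-hand side: C8-C6 breaks and C4-C3 breaks. That leaves two pairs of atoms. C3 and C8 make up the ketene, where C8-C3 rises to a double bond; C4 and C6 make up the alkene, where C6-C4 rises to a double bond. One group is changed: the fluoro member has a fluorine atom where the propyl member has a propyl chain. On the left-hand side that group sits on C4, itself one of the atoms whose bonds change. On the right-hand side it sits on C4 of the alkene double bond.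

Structures are not part of the comparison: reactants and products are those of B3LYP-D3(BJ)/def2-SVP, and so are the harmonic frequencies; neither the level nor the medium changes: each number is a reaction energy at B3LYP-D3(BJ)/def2-SVP in the gas phase; lower means further towards the negative; at 1.0 kcal/mol or less apart, two reaction energies are too close to call; for both members the reaction energy is taken between the separate, relaxed molecules of the two sides, right-hand side less left-hand side; free energy is meant at 298.15 K, with each molecule as an ideal gas at 1 atm; both reactions split one molecule into two; the entropy gained with the new free motion enters only the free energy, with a minus sign.

Taken in electronic energy, the reaction energy is 23.5 kcal/mol in the fluoro member's case and 28.0 kcal/mol in the propyl member's; the difference comes to 4.5 kcal/mol, and the lower value belongs to the fluoro member.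

The fluoro member has a reaction energy of 7.0 kcal/mol in free energy, the propyl member one of 11.3 kcal/mol: the fluoro member is lower in reaction energy by 4.3 kcal/mol.

Run the propyl member's reaction forwards and the fluoro member's backwards, on paper: the energy of that exchange is the propyl member's reaction energy less the fluoro member's.

On going from electronic energy to free energy the reaction energy of the fluoro member shifts by -16.5 kcal/mol, the one of the propyl member by -16.7 kcal/mol; that takes the difference from +4.5 kcal/mol to +4.3 kcal/mol: a change of 0.2 kcal/mol.

From 48 reactions of this class 49 pairs were formed and counted: one reaction energy shifts by 16.2 kcal/mol and a pair's difference by 0.4 kcal/mol (median sizes); in eight pairs out of ten the difference changes by 0.7 kcal/mol at most; 38 pairs can be ranked in electronic energy, and in free energy the ranking is unchanged in 38, reversed in none and lost, as too close, in none; this pair was itself counted for the class.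

If a pair is a new one of this class, the difference in electronic energy serves as the estimate in free energy, to within 0.7 kcal/mol eight times out of ten; in 38 of the 38 ranked pairs the lower member stays the same; a difference changes by 0.4 kcal/mol in the median, a reaction energy on its own shifts by 16.2 kcal/mol: at least twice as much; the counts compare one setting with the other and give no verdict on the harmonic treatment.

The rule, applied to this pair, misses by 0.2 kcal/mol, within the 0.7 kcal/mol allowed; and the fluoro member keeps the lower reaction energy from electronic energy to free energy.

How often such an estimate holds was counted on some computed cases of the class; for further cases it may hold less often.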